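`C1CCC([C:5]#[N+:9][N-:3][CH:7]=[CH2:8])C1`

A cyclopentyl group on C5 and a vinyl group on N3 are the two groups at the ends of the reacting chain in `C1CCC([C:5]#[N+:9][N-:3][CH:7]=[CH2:8])C1>>C1CCC([C:5]2=[N:9][N:3]=[CH:7][CH2:8]2)C1`. C5 carries no hydrogen, and the cyclopentyl group is its one substituent, attached through a ring carbon that bears one hydrogen. Next to C5 stands N9, with a formal positive charge, and next to N9 stands N3, with a formal negative charge. Neither nitrogen bears a hydrogen. In the vinyl group, C7 is the carbon attached to N3 and holds one hydrogen, while C8 is the terminal methylene end and holds two. As drawn, from left to right, this step is a 1,5-electrocyclisation of an N-vinyl nitrile imine.

The reactant is an open chain of five atoms in the sequence C5, N9, N3, C7, C8, with a triple bond between C5 and N9 at one end and a double bond between C7 and C8 at the other. The two chain ends are C5 and C8, and C5-C8 forms between them. This is the one new bond of the step, and no bond is drawn as breaking. The remaining changes run along the chain: C7-C8 drops to a single bond, N3-C7 rises to a double bond, and C5-N9 goes from the triple bond of the reactant to the double bond of the product. N3-N9 is drawn as a single bond on both sides. The formal charges on N9 and N3 are gone in the product, which is drawn as a neutral molecule.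

The product is a five-membered ring with two adjacent nitrogen atoms and two carbon-nitrogen double bonds. C8 now stands between C5 and C7 as a ring methylene and keeps both of its hydrogens. C7 keeps its hydrogen and is doubly bonded to N3. C5 goes from two neighbouring atoms to three: N9, C8 and the cyclopentyl carbon. The cyclopentyl group stays on C5, outside the new ring, and none of its own bonds changes as drawn.

Energies are electronic, at B3LYP-D3(BJ)/def2-SVP in the gas phase, counted from the minimum at the reactant end of the path; how far a bond has come means the share made of its change in Wiberg bond order between the path's two ends. The step has a barrier of 18.8 kcal/mol and a reaction energy of -36.6 kcal/mol. The saddle point has C5-C8 at 2.39 Å (bond order 0.33). 26%: so far the forming bond has come at the saddle point; over 104 steps of the class, computed alike, the median is 26%, and the middle eight tenths run from 25% to 28%: this step lies at that median. Cut in two at their median reaction energy, -39.9 kcal/mol, these steps stand so: the more downhill half has its saddle points at a median of 26%, the other half at 27%: within a point of each other: in this class the two halves do not part; this step is of the less downhill half. Over 154 classes computed alike the classes' saddle points lie at a median of 26% in the most downhill third of the classes, by their median reaction energies (-108.0 kcal/mol to -35.0 kcal/mol), of 39% in the middle third and of 51% in the third at the uphill end (-10.0 kcal/mol to +38.3 kcal/mol); this step's class, at -39.9 kcal/mol, stands in the first third; for related steps textbooks know this direction, the more downhill the earlier the saddle point, as the Hammond postulate. In this step's class the bonds have come within 2 points of the class's median in eight of ten or more of the steps: so much to allow for on a next step of the class. This step's reaction energy is better taken from ωB97M-V/def2-TZVP, which on the same geometries gives -47.6 kcal/mol. At ωB97M-V/def2-TZVP the median reaction energy for this step's class would be about -51 kcal/mol in place of -39.9 kcal/mol.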